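Let us put on the board what the forecaster could see and what was hidden from it. It had the two drawn structures, the list of bonds that change, the method and the question. It had no energy, no length and no bond order from the calculation.

The reactant is `C[C:2]1=[C:5](C)[C:1](=O)[CH:6]=[N:7]1`. It is a five-membered ring holding a ketone, a carbon-carbon double bond and a carbon-nitrogen double bond, with a methyl group on C2 and another on C5. The product is `C[C:2](=[N+:7]=[CH-:6])[C:5](C)=[C:1]=O`, an open chain. Only one bond breaks, C1-C6, and no hydrogen moves. In the drawings C1-C5 rises to a double bond, C2-C5 drops to a single bond, and C2-N7 rises to a double bond. The open chain carries a formal positive charge on N7 and a formal negative charge on C6.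

Now the reasoning from the structures alone. The forecaster reasoned that the ring is a destabilised cyclic array, and that this should take something off the cost of opening it. Against that, the forecaster judged both open ends, the ketene at C1 and the ylide across C6, N7 and C2, to be high in energy. The product should therefore lie above the reactant, and the transition state was expected to sit late, looking like the open chain. The forecaster thought that C6 must be largely detached before conjugation in the open ends could take over, so the breaking bond should be stretched considerably at the saddle point. The methyl groups and the lone pair on N7 were expected to help somewhat. For the barrier, the forecaster concluded that the destabilised ring should keep it from being prohibitive.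

We turn to the calculation, beginning with geometry. The optimised ring has C1-C6 measuring 1.54 Å at the reactant end of the path. At the saddle point we find C1-C6 measuring 2.54 Å at the transition state. On that distance, the forecast of 2.20 Å for C1-C6 was 0.34 Å too short.

Next we ask how the bonding has shifted around the ring. One convention for this: charges are IAO charges and bond orders are Wiberg bond orders in the IAO basis, at B3LYP-D3(BJ)/def2-SVP. The breaking bond appears as C1-C6 with a bond order of 0.21 at the transition state. Around it stand C1-C5 with a bond order of 1.44, C2-C5 with a bond order of 1.23 and C2-N7 with a bond order of 1.44. For the two atoms that part, the ring begins with a charge of -0.02 e on C6 at the reactant end of the path and a charge of 0.33 e on C1. The saddle point then carries a charge of -0.20 e on C6 at the transition state and a charge of 0.39 e on C1. As for the shape of the path, the path runs in one stage. Along it, C1-C6 has covered 81% of the way to its product bond order at the transition state. Where the saddle point lies is the next question: the blind forecast that the transition state would be late holds: the transition state is late.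

Energies remain, and they need a convention too: what follows is electronic energy at ωB97M-V/def2-TZVP on geometries from B3LYP-D3(BJ)/def2-SVP in the gas phase wherever nothing else is named, with each barrier counted from the minimum at the reactant end of the path. Ring opening comes with a reaction energy of 51.3 kcal/mol in electronic energy between the minima at the two ends of the path at ωB97M-V/def2-TZVP//B3LYP-D3(BJ)/def2-SVP in the gas phase. For the climb itself we look at three methods in turn. The geometry method itself yields a 53.9 kcal/mol barrier in electronic energy above the minimum at the reactant end of the path at B3LYP-D3(BJ)/def2-SVP in the gas phase. A second functional puts on the board a 58.6 kcal/mol barrier in electronic energy above the minimum at the reactant end of the path at M06-2X/def2-TZVP//B3LYP-D3(BJ)/def2-SVP in the gas phase. The third result is a 59.5 kcal/mol barrier in electronic energy above the minimum at the reactant end of the path at ωB97M-V/def2-TZVP//B3LYP-D3(BJ)/def2-SVP in the gas phase. The blind forecast of 38.0 kcal/mol for the barrier in electronic energy above the minimum at the reactant end of the path at ωB97M-V/def2-TZVP//B3LYP-D3(BJ)/def2-SVP in the gas phase was 21.5 kcal/mol too low.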